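Look at the board with me: `C[N-:9][N+:8]#[C:6]C(F)(F)F.C[Si](C)(C)O[CH:2]=[CH2:4]>>C[Si](C)(C)O[C@H:2]1[C:6](C(F)(F)F)=[N:8][N:9](C)[CH2:4]1`. The forecaster reasoned that C6 would be the electrophilic end of the dipole because it carries the trifluoromethyl group. It reasoned that N9 would be the nucleophilic end. As drawn, from left to right, this step is a 1,3-dipolar cycloaddition of a nitrile imine to an alkene. Partner A is `C[N-:9][N+:8]#[C:6]C(F)(F)F`, which bears C6, N8 and N9, and partner B is `[CH2:4]=[CH:2]O[Si](C)(C)C`, which bears C2 and C4.

Now read the drawing slowly, as you would with no computer at hand. N9 carries the methyl group and is bonded to N8. In partner B the silyloxy group sits on C2, and C4 is the terminal methylene. Two bonds form, C6-C2 and N9-C4, and a ring of five atoms closes in the product.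

What did the forecaster make of partner B? The forecaster reasoned that C4 would be the electron-rich carbon and C2 the relatively electron-poor one. The forecaster concluded that polarization alone would pair N9 with C2 and C6 with C4. It judged that the bonds as drawn would run against that polarization. It expected a somewhat higher barrier for that pairing than for the best-matched cases. The forecaster also reasoned that the dipole would be reactive and that the trifluoromethyl group would lower its frontier orbitals. It expected these effects to hold the barrier down.

And the two new bonds? The forecaster reasoned that C6-C2 would be the more advanced bond because it would involve the more electrophilic end of the dipole. It expected the N9-C4 distance to be noticeably longer. What would the saddle point look like as a whole? The forecaster expected an early transition state.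

Now you turn to the calculation. The saddle point carries a single imaginary frequency of 330i cm-1. The path runs in one stage. Its optimised structure has C6-C2 at 2.25 Å at the transition state. The forecast of 2.20 Å for C6-C2 is 0.05 Å shorter than the calculated value and counts as a hit. The other forming bond stands as N9-C4 at 2.52 Å. The forecast of 2.50 Å for N9-C4 is 0.02 Å shorter than the calculated value and counts as a hit. In the finished ring you find C6-C2 at 1.52 Å at the product end of the path and N9-C4 at 1.47 Å.

How far have the bonds come at the saddle point? By bond order is meant the Wiberg bond order in the IAO basis, by charge the IAO charge, at B3LYP-D3(BJ)/def2-SVP. The computed structure has C6-C2 with a bond order of 0.26 at the transition state and N9-C4 with a bond order of 0.21. Among the bonds already present you find C6-N8 with a bond order of 1.99, C2-C4 with a bond order of 1.61 and N9-N8 with a bond order of 1.50. C6-C2 stands at 27% of its change in bond order, and N9-C4 stands at 21% of its change in bond order. The two forming bonds have made 24% of their change in bond order on average, with a synchronicity of 0.89 at the transition state. The blind forecast that the transition state would be early holds: this is an early transition state.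

Energies come next, and you need the convention for them: the level is ωB97M-V/def2-TZVP//B3LYP-D3(BJ)/def2-SVP in the gas phase, the energies are given in electronic energy and a barrier is counted from the complex of the two partners, unless something else is named. What about the frontier orbitals of the two partners? The gap from the HOMO of partner B to the LUMO of partner A at B3LYP-D3(BJ)/def2-SVP, 4.8 eV, is smaller than the gap from the HOMO of partner A to the LUMO of partner B at B3LYP-D3(BJ)/def2-SVP, 7.8 eV. What does it cost to bend each partner into its shape at the saddle point? The electronic distortion energy of partner A at B3LYP-D3(BJ)/def2-SVP in the gas phase, 14.1 kcal/mol, is larger than that of partner B, 4.2 kcal/mol. Counted from the separated molecules, the 14.1 kcal/mol of electronic energy to distort partner A, the 4.2 kcal/mol of electronic energy to distort partner B and the electronic interaction energy of -14.6 kcal/mol between them add up to the barrier of 3.7 kcal/mol in electronic energy above the separated molecules at B3LYP-D3(BJ)/def2-SVP in the gas phase.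

Where does the path end? Between its two ends the calculation has a -63.6 kcal/mol reaction energy in electronic energy between the minima at the two ends of the path at ωB97M-V/def2-TZVP//B3LYP-D3(BJ)/def2-SVP in the gas phase. And how high is the climb from the complex? The answer at the top level is a barrier of 15.5 kcal/mol in electronic energy above the complex of the two partners at ωB97M-V/def2-TZVP//B3LYP-D3(BJ)/def2-SVP in the gas phase. The blind forecast of 11.0 kcal/mol for the barrier in electronic energy above the complex of the two partners at ωB97M-V/def2-TZVP//B3LYP-D3(BJ)/def2-SVP in the gas phase lies 4.5 kcal/mol under the calculated value.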